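Which bonds change, at which labelled atoms, in the step `C/[N:6]=[N+:5](\C)[N-:4]C(=O)C(F)(F)F.C[Se][CH:2]=[CH2:9]>>C[Se][C@H:2]1[N:4](C(=O)C(F)(F)F)[N:5](C)[N:6](C)[CH2:9]1`, and how high is its computed barrier?

The step drawn here, read from left to right, is a 1,3-dipolar cycloaddition of an azimine to an alkene.

N6-C9 and N4-C2 are the two bonds that form, and no drawn bond has to break. C9-C2 drops to a single bond, and N6-N5 drops to a single bond. The azimine, `C/[N:6]=[N+:5](\C)[N-:4]C(=O)C(F)(F)F`, is a chain of three nitrogens, N6, N5 and N4. N6 carries a methyl group and is double-bonded to N5, which carries the second methyl group and the positive formal charge. N4 carries the negative formal charge and a trifluoroacetyl group, bonded through its carbonyl carbon. The alkene, `C[Se][CH:2]=[CH2:9]`, has two different ends: C2 bears one hydrogen and the methylseleno group, attached through selenium, and C9 is a methylene end. The product, `C[Se][C@H:2]1[N:4](C(=O)C(F)(F)F)[N:5](C)[N:6](C)[CH2:9]1`, is a saturated ring of C2, N4, N5, N6 and C9 with no formal charges, and C2, bearing selenium beside N4, is drawn there as a stereocentre of one configuration. At the saddle point the reacting atoms form a ring of five atoms, and its shape is endo, with the methylseleno group as the reference group.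

Nothing was optimised in a solvent model: the gas-phase geometries are kept, and the energy in such a model is computed on them as they are; every barrier here is an electronic energy at B3LYP-D3(BJ)/def2-SVP; a barrier is counted from the separated molecules. The barrier of this step is 2.2 kcal/mol in the gas phase, 5.8 kcal/mol in a conductor-like polarizable continuum model of toluene, and the shift is +3.6 kcal/mol. In the class as counted, 203 steps, the barrier shifts by a median of +2.3 kcal/mol, in eight of ten steps by +1.0 kcal/mol to +3.5 kcal/mol; this step, itself counted, lies above that span. Turning to a further step of this class, its barrier in the gas phase plus 2.3 kcal/mol stands for the one in the conductor-like model of toluene, the margin being 1.3 kcal/mol, the span's greatest distance from the median; the margin is as wide as the shift scatters in the class and says nothing of a model's accuracy; more than half of the median shift is margin here (1.3 kcal/mol of 2.3 kcal/mol): the direction carries to a further step, the size much less so. Worked through for this step, 2.2 kcal/mol plus 2.3 kcal/mol equals 4.5 kcal/mol; the calculation in the conductor-like model of toluene gives 5.8 kcal/mol, a distance of 1.3 kcal/mol, inside the margin; had nothing been added, 3.6 kcal/mol would lie between the two; a step past the span's end nearer the median may still be inside the margin, which goes by the longer side. This step's gas-phase barrier is better taken from ωB97M-V/def2-TZVP, which on the same geometries gives 9.6 kcal/mol.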